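`CO[c:4]1o[cH:3][cH:9][cH:6]1.C/[CH:8]=[CH:1]\C#N`

Student: If I quote a barrier for this cycloaddition, how far does the number depend on the level that I name with it?

Tutor: Begin with the bonds. Two new bonds have to be made: C4-C8 forms and C3-C1 forms. C4 is the ring carbon of `CO[c:4]1o[cH:3][cH:9][cH:6]1` that bears the methoxy group, and C3 is the ring carbon on the other side of the ring oxygen. C8 carries the methyl group of `C/[CH:8]=[CH:1]\C#N`, and C1 carries the cyano group. Inside the furan ring C4-C6 drops to a single bond and C9-C3 drops to a single bond, while C6-C9 rises to a double bond. In the alkene C8-C1 drops to a single bond. The product is `CO[C@:4]12O[C@H:3]([CH:9]=[CH:6]1)[C@@H:1](C#N)[C@H:8]2C`, in which the ring oxygen bridges C4 and C3. At the saddle point the reacting atoms form a ring of six atoms, and the approach is exo.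

The saddle point and the minima on both sides were optimised at B3LYP-D3(BJ)/def2-SVP; every other level is a single point on those geometries. What does each of the other levels do to the barrier, and by how much?

Before any energy, the convention: what follows is electronic energy at B3LYP-D3(BJ)/def2-SVP in the gas phase wherever nothing else is named, with each barrier counted from the separated molecules.

Take the shifts one level at a time, keeping the functional and changing the basis set to start with. In electronic energy in the gas phase, the change from B3LYP-D3(BJ)/def2-SVP to B3LYP-D3(BJ)/def2-TZVP//B3LYP-D3(BJ)/def2-SVP raises the barrier, counted from the separated molecules, by 4.2 kcal/mol. Next comes the other functional with its own basis set. In electronic energy in the gas phase, the change from B3LYP-D3(BJ)/def2-SVP to M06-2X/6-31G(d)//B3LYP-D3(BJ)/def2-SVP moves the barrier, counted from the separated molecules, by 0.7 kcal/mol, which counts as about the same. The third single point remains. In electronic energy in the gas phase, the change from B3LYP-D3(BJ)/def2-SVP to M06-2X/def2-TZVP//B3LYP-D3(BJ)/def2-SVP raises the barrier, counted from the separated molecules, by 3.7 kcal/mol.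

Now the barriers themselves, in the same order of levels. For this exo saddle point, on the geometries optimised at B3LYP-D3(BJ)/def2-SVP, the saddle point's and those of the minima on both sides, the barrier in electronic energy above the separated molecules in the gas phase comes to 19.6 kcal/mol at B3LYP-D3(BJ)/def2-SVP, 23.8 kcal/mol at B3LYP-D3(BJ)/def2-TZVP, 18.9 kcal/mol at M06-2X/6-31G(d) and 23.3 kcal/mol at M06-2X/def2-TZVP.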